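The forecaster had the drawn structures, the list of bonds that change, the level and the medium. It had no energy, no length and no bond order from the calculation.

What do the structures show? The reactant `O[C@H]1C[C@H:3]2[O:9][C@@H:5]12` is an epoxide fused to a four-membered carbon ring that carries a hydroxyl group. C3 and C5 are the two carbons that both rings share, and O9 bridges them. In the product `O[C@H]1C[C-:3]=[O+:9][CH2:5]1` the C3-C5 bond is broken, so the two small rings have merged into one five-membered ring that contains O9. H3 has left C3: C3-H3 breaks and C5-H3 forms. C3 is drawn with a formal negative charge and a double bond to a formally positive O9.

How high should the barrier be? The forecaster reasoned that the product is a carbene and thus costly to make. It expected the opening of the two small rings to pay back part of that cost. It also thought that the lone pair on the ring oxygen would steady the emerging divalent carbon. The hydroxyl group was expected to stay a spectator. From this balance the forecaster concluded that the barrier should be high.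

What should the saddle point look like? The forecaster argued that the hydrogen has to cross between two carbons that are moving apart. It expected the two carbons to separate considerably before the hydrogen could bridge them. The hydrogen was expected to sit roughly midway, still closer to the carbon of its origin. The forecaster judged that such a geometry would already look like the opened ring, and it reasoned that an energetically costly product should go with a late transition state.

Now the calculation, beginning with the geometry. At the saddle point the reacting atoms C3, C5 and H3 make up a ring of three atoms, and the path runs in one stage. The hydrogen starts with C3-H3 at 1.09 Å at the reactant end of the path, and the optimised saddle point has C3-H3 at 1.46 Å at the transition state. The forecast of 1.40 Å for C3-H3 came out 0.06 Å too short, which counts as a hit.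

How wide has the shared bond opened? The reactant minimum has C3-C5 at 1.47 Å at the reactant end of the path, and the saddle point has C3-C5 at 1.80 Å at the transition state. On this distance, the forecast of 2.05 Å for C3-C5 came out 0.25 Å too long.

Where does the hydrogen stand relative to its new partner? The new bond appears as C5-H3 at 1.26 Å, against C5-H3 at 1.10 Å at the product end of the path. The guess that the hydrogen would still be closer to the carbon of its origin does not hold: at the saddle point it is closer to C5 than to C3.

How far have the bonds come? Here charges are IAO charges and bond orders are Wiberg bond orders in the IAO basis, at B3LYP-D3(BJ)/def2-SVP. By that count C3-H3 stands at 64% of its change in bond order at the transition state, C3-C5 stands at 57% of its change in bond order and C5-H3 stands at 56% of its change in bond order. Over the set, the three forming and breaking bonds have made 59% of their change in bond order on average. As to the position along the path, the blind forecast that the transition state would be late does not hold: the saddle point is central.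

What does the step cost? For the energies, what follows is electronic energy at ωB97M-V/def2-TZVP on geometries from B3LYP-D3(BJ)/def2-SVP in the gas phase wherever nothing else is named, with each barrier counted from the minimum at the reactant end of the path. The two ends of the path are separated by a reaction energy of 12.6 kcal/mol in electronic energy between the minima at the two ends of the path at ωB97M-V/def2-TZVP//B3LYP-D3(BJ)/def2-SVP in the gas phase. The climb to the saddle point comes out as a barrier of 61.0 kcal/mol in electronic energy above the minimum at the reactant end of the path at ωB97M-V/def2-TZVP//B3LYP-D3(BJ)/def2-SVP in the gas phase. The blind forecast of 55.0 kcal/mol for the barrier in electronic energy above the minimum at the reactant end of the path at ωB97M-V/def2-TZVP//B3LYP-D3(BJ)/def2-SVP in the gas phase came out 6.0 kcal/mol too low.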